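On seeing the structures, the forecaster thought of a six-membered ring that should come apart in one motion. What is there to look at? The reactant is `C[C:7]1=[N:3][CH:6](C)[CH2:8][CH2:9][O:4]1`, a ring of six atoms in which O4, C7, N3, C6, C8 and C9 stand in sequence. The products are `C[C:7](/[N:3]=[CH:6]\C)=[O:4]` and `[CH2:9]=[CH2:8]`. Two ring bonds have to go: C6-C8 breaks, and C9-O4 breaks. The two methylene carbons leave as a two-carbon fragment, in which C9-C8 rises to a double bond. In the other fragment C7-O4 rises to a double bond, C7-N3 drops to a single bond, and C6-N3 rises to a double bond. A methyl group stands on C6 and another on C7.

What would the climb cost? The forecaster reasoned that giving up two single bonds should be expensive while the new double bonds are only partly there at the saddle. It reasoned that the strong carbon-oxygen double bond and the conjugation in the four-atom fragment should pay back part of that cost. The forecaster thought the departing alkene would offer no help, so the barrier was expected to stay high, though somewhat below that of an all-carbon ring fragmentation.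

How would the two breaking bonds look at the saddle? The forecaster judged the carbon-oxygen bond to be the weaker of the two and expected it to profit from the carbonyl group taking shape. It therefore guessed that this bond would be the longer one at the transition state, and that the carbon-carbon bond would be stretched somewhat less. The methyl group on C6 was expected to give some radical-like support as that carbon lets go.

Where along the path would the saddle lie? The forecaster assumed that the fragmentation would cost energy overall, so the transition state should lie toward the product side.

Now to what has to be known. Is the saddle a genuine one, and how is the path built? The calculation gives a single imaginary frequency of 506i cm-1, and the path has a single stage. The reacting atoms form a ring of six atoms there.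

How long were the two bonds to begin with? The calculation gives C6-C8 measuring 1.54 Å at the reactant end of the path and C9-O4 measuring 1.43 Å. And at the saddle point? There it finds 2.07 Å for C6-C8 and 2.11 Å for C9-O4 at the transition state.

Lengths alone say nothing of how much bonding remains, and for that a definition is needed: the bond orders are of Wiberg's kind, in the IAO basis and the charges are IAO charges, at B3LYP-D3(BJ)/def2-SVP. On that footing the calculation gives C6-C8 with a bond order of 0.42 at the transition state and C9-O4 with a bond order of 0.30. What of the bonds that are being built up or taken down in the fragments? The calculation gives C9-C8 with a bond order of 1.51, C7-O4 with a bond order of 1.47 and C6-N3 with a bond order of 1.40. For the former ring double bond it gives C7-N3 with a bond order of 1.38. How far has the breaking come as a whole? By the calculation, the two breaking bonds have made 63% of their change in bond order on average.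

Does charge pile up anywhere? For the oxygen atom the calculation gives O4 with a charge of -0.36 e at the reactant end of the path and then O4 with a charge of -0.46 e at the transition state.

The energies remain, and they need a convention: unless something else is named, an energy here is an electronic energy at ωB97M-V/def2-TZVP on geometries from B3LYP-D3(BJ)/def2-SVP in the gas phase, and a barrier is counted from the minimum at the reactant end of the path. How high is the saddle? The calculation gives a barrier of 55.7 kcal/mol in electronic energy above the minimum at the reactant end of the path at ωB97M-V/def2-TZVP//B3LYP-D3(BJ)/def2-SVP in the gas phase. What does the whole step cost? The calculation gives a reaction energy of 27.6 kcal/mol in electronic energy between the minima at the two ends of the path at ωB97M-V/def2-TZVP//B3LYP-D3(BJ)/def2-SVP in the gas phase.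

With these answers in hand the guesses can be taken one at a time. On the height: the blind forecast of 52.0 kcal/mol for the barrier in electronic energy above the minimum at the reactant end of the path at ωB97M-V/def2-TZVP//B3LYP-D3(BJ)/def2-SVP in the gas phase came out 3.7 kcal/mol too low. On the carbon-carbon distance: the blind forecast of 2.15 Å for C6-C8 at the transition state came out 0.08 Å too long, which counts as a hit. On the carbon-oxygen distance: the forecast of 2.28 Å for C9-O4 came out 0.17 Å too long. On the place of the saddle along the path: the blind forecast that the transition state would be late holds: this is a late transition state.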